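Four bonds are redrawn when `N[C:6](=O)[O:4][CH2:8][CH2:1][CH3:3]` falls apart into three molecules. C6-H3 forms, while C3-H3 breaks, C1-C8 breaks and O4-C6 breaks. The drawn structures show two further changes: C3-C1 rises to a double bond, and C8-O4 rises to a double bond. The whole event reads `N[C:6](=O)[O:4][CH2:8][CH2:1][CH3:3]>>[CH2:3]=[CH2:1].[O:4]=[CH2:8].N[CH:6]=O`.

The reactant is a propyl chain joined through O4 to a carbonyl carbon, C6, which also bears an amino group. H3 sits on C3, the terminal carbon of the chain. C3 is bonded to C1, C1 to C8, C8 to O4 and O4 to C6. Counting C6, O4, C8, C1, C3 and H3 gives six atoms, so the reacting atoms close a ring of six once H3 bridges C3 and C6. Around this ring every second link is cut and the links in between are made or strengthened. The fragments are then read off directly: C3 and C1 leave as `[CH2:3]=[CH2:1]`, C8 and O4 leave as `C=O`, and C6 keeps its amino group and its carbonyl oxygen, takes up H3 and becomes `NC=O`.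

Several things remain open. Do the four bonds change in a single sweep or in separate episodes? Where along the path does the transition state lie? How is the hydrogen shared between its two carbons there, and which of the two skeletal cleavages has come further? How high is the barrier?

Two conventions are needed for the walk along the path. On the electronic side, charges are IAO charges and bond orders are Wiberg bond orders in the IAO basis. On the energetic side, unless something else is named, an energy here is an electronic energy at B3LYP-D3(BJ)/def2-SVP in the gas phase, and a barrier is counted from the minimum at the reactant end of the path.

The overall course comes up at once, and the calculation gives a plain result: along the path the bonds change in one stage. As for the location of the saddle point, the transition state lies at 54% of the stretch of the path in which the bonds change. At that place the atoms to watch are H3, held between C3 and C6, and the two skeletal bonds on either side of the C8-O4 unit. The calculation finds that 54% into the stretch of the path in which the bonds change, the electronic energy at B3LYP-D3(BJ)/def2-SVP in the gas phase stands at 94.6 kcal/mol above the minimum at the reactant end of the path; C6-H3 is 1.27 Å long (bond order 0.54), C3-H3 is 1.43 Å long (0.36), C1-C8 is 2.05 Å long (0.47), O4-C6 is 1.96 Å long (0.29). For the hydrogen transfer, C3-H3 and C6-H3 are about equally far along at the transition state. For the two cleavages of the skeleton, O4-C6 is further along than C1-C8 at the transition state. Weighing all the changes in the ring, judged by how far the bond changes have come, the transition state is late.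

The height of the saddle point is the next question. The geometry's own method yields a barrier of 94.6 kcal/mol in electronic energy above the minimum at the reactant end of the path at B3LYP-D3(BJ)/def2-SVP in the gas phase. A single-point energy on the same geometry yields a barrier of 103.1 kcal/mol in electronic energy above the minimum at the reactant end of the path at ωB97M-V/def2-TZVP//B3LYP-D3(BJ)/def2-SVP in the gas phase.

Beyond the saddle point, what matters is how separate the three fragments have become. The distances from C8 to C1 and from O4 to C6 tell whether the middle fragment still touches its neighbours. The position of H3 tells whether the third product is complete. Close to the product end of the stretch the calculation finds that 97% into the stretch of the path in which the bonds change, the electronic energy at B3LYP-D3(BJ)/def2-SVP in the gas phase stands at 71.7 kcal/mol above the minimum at the reactant end of the path; C6-H3 is 1.10 Å long (bond order 0.84), C3-H3 is 1.86 Å long (0.05), C1-C8 is 2.50 Å long (0.07), O4-C6 is 2.31 Å long (0.05).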